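Three groups sit on the reacting carbons of the reaction as drawn, `N#C[C:8]#[N+:9][O-:6].CC(C)/[CH:4]=[CH:5]/[N+](=O)[O-]>>CC(C)[C@H:4]1[C:8](C#N)=[N:9][O:6][C@@H:5]1[N+](=O)[O-]`: a cyano group on C8 of the first reactant, an isopropyl group on C4 of the second, and a nitro group on C5 of the second.

The step drawn here, read from left to right, is a 1,3-dipolar cycloaddition of a nitrile oxide to an alkene.

In the nitrile oxide, C8 is joined by a triple bond to N9, which bears a formal positive charge. N9 is singly bonded to O6, which bears a formal negative charge. The chain of C8, N9 and O6 is the reacting part of this molecule, and C8 carries the cyano group as its one substituent. In the alkene, C4 and C5 share the double bond, each of them carries one hydrogen, and the isopropyl and nitro groups stand trans across that bond as drawn. The nitrile oxide thus contributes three reacting atoms and the alkene contributes two.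

Two new bonds form. C8-C4 joins the carbon end of the nitrile oxide to the alkene carbon that bears the isopropyl group, and O6-C5 joins the oxygen end to the alkene carbon that bears the nitro group. C8-N9 drops to a double bond and C4-C5 drops to a single bond. N9-O6 is drawn as a single bond on both sides of the reaction. The cyano, isopropyl and nitro groups are drawn unchanged from reactants to product. At the saddle point the reacting atoms form a ring of five atoms. The product carries a new ring through C4, C8, N9, O6 and C5, with no formal charge on N9 or O6, and C4 and C5, each with its hydrogen and its group, are drawn as stereocentres.

In this class two molecules meet at the saddle point; level, geometries and harmonic frequencies: B3LYP-D3(BJ)/def2-SVP; ideal gases, 298.15 K, 1 atm each; barriers count from the separated molecules. The Gibbs free energy of activation is the electronic barrier plus the changes in zero-point energy and thermal enthalpy, plus the entropy term, which is minus the temperature times the change in entropy. The barrier goes from 10.1 kcal/mol in electronic energy to 21.6 kcal/mol in free energy: by +11.5 kcal/mol. By itself the entropy term is +11.8 kcal/mol: two molecules that moved freely are one unit at the saddle point, and that motion is now vibration. Four in five of 1,460 counted reactions of the class show a correction from +11.6 kcal/mol to +14.5 kcal/mol, median +13.2 kcal/mol; here it lies under that range. Adding 13.2 kcal/mol to the electronic barrier of each of these reactions gave the one in free energy to within 1.6 kcal/mol in at least four cases in five: the margin to keep. Here: 10.1 kcal/mol plus 13.2 kcal/mol makes 23.3 kcal/mol, against 21.6 kcal/mol computed: 1.7 kcal/mol apart, outside the margin.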